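`C[C:9](C)=[CH:2]O.N[CH:5]=[O:7]`

Which bonds among C2, C5, O7 and C9 have to be made, and which have to give up a double bond, in `C[C:9](C)=[CH:2]O.N[CH:5]=[O:7]>>C[C:9]1(C)[O:7][CH:5](N)[CH:2]1O`?

The class of this step gathers steps that start from two molecules, drawn from a public data set and recomputed alike, in each of which, as here, a carbon-carbon bond forms, a carbon-oxygen bond forms, a carbon-carbon double bond becomes a single bond and a carbon-oxygen double bond becomes a single bond. Of a structure only the changing bonds, and which of them have an atom in common, decide on membership; 10 non-hydrogen atoms is the largest member's size.

What are the two molecules? One is an enol. In it, C9 carries two methyl groups and is doubly bonded to C2, and C2 carries a hydroxyl group and one hydrogen. The other is formamide, in which C5 carries an amino group and one hydrogen and is doubly bonded to O7.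

Which atoms pair up? C2, the enol carbon with the hydroxyl group, joins C5, the carbon with the amino group, and C2-C5 forms. C9, the carbon with the two methyl groups, joins the oxygen O7, and C9-O7 forms. C9-C2 drops to a single bond. C5-O7 drops to a single bond.

What is new in the product? It is an oxetane, with a drawn ring of four atoms in which O7 links C5 to C9. C9 now bears O7 and its two methyl groups, C5 bears O7 and the amino group, and C2 bears both ring carbons and the hydroxyl group.

What shape do the reacting atoms take at the saddle point? There they form a ring of four atoms.

The geometries come from B3LYP-D3(BJ)/def2-SVP; the barriers, electronic energies in the gas phase, count from the separated molecules. From M06-2X/def2-TZVP to ωB97M-V/def2-TZVP this step's barrier goes from 53.8 kcal/mol to 51.7 kcal/mol: by -2.1 kcal/mol. Eight of ten of the 193 steps of its class computed alike show a move between -2.3 kcal/mol and -0.9 kcal/mol, with a median of -1.5 kcal/mol: this step lies inside that span. The barrier at ωB97M-V/def2-TZVP of a next step computed alike is estimated by its barrier at M06-2X/def2-TZVP with the class's median added, give or take 0.8 kcal/mol: it held in eight of ten or more of these steps. Left as it stands, this step's 53.8 kcal/mol at M06-2X/def2-TZVP lies 2.1 kcal/mol from its barrier at ωB97M-V/def2-TZVP; once the median is added the distance is 0.6 kcal/mol (the sum: 52.3 kcal/mol): within the allowance. This step belongs to the 193 steps counted.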